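`C[N+:1](C)([CH2:2][C:3](C1CC1)=[CH2:6])[O-:4]>>C[N:1](C)[O:4][CH2:6][C:3](C1CC1)=[CH2:2]`

`CCC(=O)[C:3](=[CH2:6])[CH2:2][N+:1](C)(C)[O-:4]>>CCC(=O)[C:3]([CH2:6][O:4][N:1](C)C)=[CH2:2]`

The two reactions drawn here belong to one class: read from left to right, each is a [2,3]-Meisenheimer rearrangement of an allylic amine oxide.

The two structures differ at one place, the group on C3: a cyclopropyl ring in the cyclopropyl member, a propanoyl group in the propanoyl member. Each reactant is a tertiary amine oxide. N1 bears the positive formal charge and carries two methyl groups, the negatively charged O4 and the allylic methylene C2. C2 is bonded to C3, and a double bond joins C3 to the terminal methylene C6. In both reactions C6-O4 forms and C2-N1 breaks, in the same step, while C3-C2 rises to a double bond and C6-C3 drops to a single bond. The changed group is attached directly to C3, an atom at which no bond to a new partner forms or breaks. That places the group next to C2 and C6, the two carbons that do change partners. A ring carbon makes the attachment in the cyclopropyl member and the carbonyl carbon in the propanoyl member, whose carbonyl oxygen and ethyl end lie further off. In each neutral product O4 links N1, which keeps its two methyl groups, to C6, and C3 keeps its group and ends in the terminal methylene C2.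

The level and the medium stay the same throughout: B3LYP-D3(BJ)/def2-SVP, in the gas phase; both kinds of energy rest on the geometries computed at B3LYP-D3(BJ)/def2-SVP, and the harmonic frequencies are computed there too; the zero of both barriers is the reactant at its lowest located minimum; a gap is called only where it is larger than 1.0 kcal/mol; a free energy here means 298.15 K and an ideal gas at 1 atm for every molecule.

In electronic energy one finds a barrier of 13.1 kcal/mol for the cyclopropyl member and of 10.0 kcal/mol for the propanoyl member: the two lie 3.1 kcal/mol apart, and the propanoyl member has the lower barrier.

The barriers in free energy are 12.1 kcal/mol for the cyclopropyl member and 9.6 kcal/mol for the propanoyl member; the gap is 2.5 kcal/mol, and the lower barrier is the propanoyl member's.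

From electronic energy to free energy the cyclopropyl member's barrier moves by -1.0 kcal/mol and the propanoyl member's by -0.4 kcal/mol; taken as the propanoyl member's barrier less the cyclopropyl member's, the gap is -3.1 kcal/mol in electronic energy and -2.5 kcal/mol in free energy, a move of 0.6 kcal/mol.

For the 196 pairs counted in this class, which 103 reactions make up, the median size of a barrier's move is 1.2 kcal/mol, that of a gap's move 0.6 kcal/mol; 1.0 kcal/mol or less is the move of eight gaps in ten; of the 110 pairs whose gap is called in electronic energy, the order in free energy is the same in 94, the reverse in none and too close to call in 16; this pair is among those counted.

Where a further pair of the class comes in, take the gap in electronic energy as the estimate of the gap in free energy, usually to within 1.0 kcal/mol; a single barrier is another matter: its median move, 1.2 kcal/mol, is at least twice the gap's, 0.6 kcal/mol; the 1.0 kcal/mol comes from the spread of the gaps' moves and says nothing of the error of the harmonic treatment.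

For this pair the gap's move is 0.6 kcal/mol: within the 1.0 kcal/mol that covers eight cases of ten; the order of the two holds, with the propanoyl member the lower in electronic energy as in free energy.

How often such an estimate holds was counted on some computed cases of the class; for further cases it may hold less often.

Outside that comparison, on the same geometries, the more reliable ωB97M-V/def2-TZVP gives electronic barriers of 23.7 kcal/mol for the cyclopropyl member and 17.3 kcal/mol for the propanoyl member.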